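`CCOC(=O)[C:4]1=[C:3](C)[CH2:8][C:7](=[O:1])[CH2:9]1>>CCOC(=O)[C:4]([C:3](C)=[CH2:8])=[CH2:9].[C-:7]#[O+:1]`

`CCC(=O)[C:4]1=[C:3](C)[CH2:8][C:7](=[O:1])[CH2:9]1>>CCC(=O)[C:4]([C:3](C)=[CH2:8])=[CH2:9].[C-:7]#[O+:1]`

The pair shown is made of two reactions of a single class: each time, from left to right as drawn, a cheletropic loss of carbon monoxide from a cyclic ketone to a diene.

Both the ethoxycarbonyl member and the propanoyl member start from a five-membered ring in which C7 carries O1 as a ketone and stands between the methylene carbons C8 and C9. C8 is bonded to C3, which bears a methyl group, C9 is bonded to C4, and C3-C4 is drawn as the ring's double bond. The left-hand side of each reaction holds this cyclic ketone alone; the right-hand side holds two molecules, an open-chain diene and carbon monoxide. Two bonds break, C8-C7 and C9-C7, and the ring is gone with them. C8-C3 rises to a double bond, and so does C4-C9, while C3-C4 drops to a single bond. C7-O1 rises to a triple bond, with a formal negative charge on C7 and a formal positive charge on O1. The one group changed is the substituent on C4: ethoxycarbonyl in the ethoxycarbonyl member, propanoyl in the propanoyl member. On each side it stands on C4, an atom whose bonds change. On the left-hand side C4 belongs to the ring double bond and is next to C9, whose bond to C7 breaks; on the right-hand side C4 is an inner carbon of the diene, bonded to C3 and C9.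

Structures are not part of the comparison: reactants and products are those optimised at B3LYP-D3(BJ)/def2-SVP for both levels; what is compared throughout is the electronic reaction energy in the gas phase; for both members the reaction energy is taken between the separate, relaxed molecules of the two sides, right-hand side less left-hand side; a difference of 1.0 kcal/mol or less is too close to call; above that, the lower reaction energy is the more negative or less positive one.

The ethoxycarbonyl member has a reaction energy of 35.9 kcal/mol at B3LYP-D3(BJ)/def2-SVP, the propanoyl member one of 35.5 kcal/mol; the two differ by 0.4 kcal/mol: too close to call.

The ethoxycarbonyl member's reaction energy at B3LYP-D3(BJ)/def2-TZVP amounts to 29.7 kcal/mol, the propanoyl member's to 28.5 kcal/mol, so that the propanoyl member lies 1.2 kcal/mol lower.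

Run the propanoyl member's reaction forwards and the ethoxycarbonyl member's backwards, on paper: the energy of that exchange is the propanoyl member's reaction energy less the ethoxycarbonyl member's.

Between B3LYP-D3(BJ)/def2-SVP and B3LYP-D3(BJ)/def2-TZVP the shifts in reaction energy are -6.2 kcal/mol for the ethoxycarbonyl member, -7.0 kcal/mol for the propanoyl member; the difference was -0.4 kcal/mol and becomes -1.2 kcal/mol: a change of 0.8 kcal/mol.

In this class, where 320 pairs of 264 reactions are counted, signs aside, the median is 6.2 kcal/mol for a reaction energy's shift and 0.3 kcal/mol for a difference's change, and 0.7 kcal/mol bounds the change in eight pairs out of ten; ranking is possible at B3LYP-D3(BJ)/def2-SVP for 192 pairs: at B3LYP-D3(BJ)/def2-TZVP the ranking comes out the same in 162, opposite in 1, too close to call in 29; the pairs counted for the class include this pair.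

For one more pair from the class, no correction is applied: the difference at B3LYP-D3(BJ)/def2-SVP is taken over at B3LYP-D3(BJ)/def2-TZVP, and eight times out of ten that misses by 0.7 kcal/mol or less; in 162 of the 192 ranked pairs the lower member stays the same; for a single reaction energy the median shift is 6.2 kcal/mol: at least twice a difference's 0.3 kcal/mol; the counts compare one setting with the other and give no verdict on either level.

This pair: a change of 0.8 kcal/mol in the difference, outside the 0.7 kcal/mol that covers eight pairs in ten; at B3LYP-D3(BJ)/def2-SVP no lower member can be named, while at B3LYP-D3(BJ)/def2-TZVP the propanoyl member lies lower.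

How often such an estimate holds was counted on some computed cases of the class; for further cases it may hold less often.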